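For the reaction `C/[N+:9]([O-:4])=[CH:5]/c1ccccc1F.C[C:3]#[C:6]C(F)(F)F>>C[N:9]1[O:4][C:3](C)=[C:6](C(F)(F)F)[C@@H:5]1c1ccccc1F`, how high is the barrier at each level of theory, and how far does each value differ from the one at the level where the geometry was found?

Two new bonds have to be made, C5-C6 and O4-C3. None of the drawn bonds breaks outright. C5 is the carbon that carries one hydrogen and the fluorinated phenyl ring, and O4 is the oxygen on N9. C3 and C6 are the two carbons of the triple bond: C3 carries a methyl group and C6 the trifluoromethyl group. C5-N9 drops to a single bond. The triple bond C6-C3 becomes a double bond. The product is a five-membered ring of N9, O4, C3, C6 and C5, and N9 keeps its methyl group.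

The step drawn here, read from left to right, is a 1,3-dipolar cycloaddition of a nitrone to an alkyne.

The saddle point and the minima on both sides were optimised at B3LYP-D3(BJ)/def2-SVP, and every other level here is a single point on those structures. At the saddle point the reacting atoms C5, C6, C3, O4 and N9 form a ring. How high is the barrier at the level of the geometry? What do the other levels give for this saddle point? How far does each stand from the first value?

Throughout, energies are given in electronic energy at B3LYP-D3(BJ)/def2-SVP in the gas phase and a barrier is counted from the separated molecules, unless something else is named. At the level of the geometry, the calculation gives a barrier of 5.8 kcal/mol above the separated molecules, in electronic energy at B3LYP-D3(BJ)/def2-SVP in the gas phase. Two of the other levels share a functional and differ in basis set. The first of these two has a barrier of 9.8 kcal/mol above the separated molecules, in electronic energy at M06-2X/6-311+G(d,p)//B3LYP-D3(BJ)/def2-SVP in the gas phase. The second comes to a barrier of 12.7 kcal/mol above the separated molecules, in electronic energy at M06-2X/def2-TZVP//B3LYP-D3(BJ)/def2-SVP in the gas phase. The next level brings a barrier of 10.4 kcal/mol above the separated molecules, in electronic energy at PBE0-D3(BJ)/def2-TZVP//B3LYP-D3(BJ)/def2-SVP in the gas phase. The remaining level yields a barrier of 7.9 kcal/mol above the separated molecules, in electronic energy at ωB97X-D/def2-SVP//B3LYP-D3(BJ)/def2-SVP in the gas phase.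

Now the two ends of the step, the product against the two reactants. The level of the geometry has a -50.0 kcal/mol reaction energy between the separate, relaxed molecules of the two sides, in electronic energy at B3LYP-D3(BJ)/def2-SVP in the gas phase. The pair that shares a functional begins with a -51.5 kcal/mol reaction energy between the separate, relaxed molecules of the two sides, in electronic energy at M06-2X/6-311+G(d,p)//B3LYP-D3(BJ)/def2-SVP in the gas phase. Its second member has a -48.9 kcal/mol reaction energy between the separate, relaxed molecules of the two sides, in electronic energy at M06-2X/def2-TZVP//B3LYP-D3(BJ)/def2-SVP in the gas phase. The next level brings a -50.3 kcal/mol reaction energy between the separate, relaxed molecules of the two sides, in electronic energy at PBE0-D3(BJ)/def2-TZVP//B3LYP-D3(BJ)/def2-SVP in the gas phase. The remaining level yields a -56.8 kcal/mol reaction energy between the separate, relaxed molecules of the two sides, in electronic energy at ωB97X-D/def2-SVP//B3LYP-D3(BJ)/def2-SVP in the gas phase.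

What remains is the distance of each barrier from the value at the level of the geometry, in the same order of levels. To begin, going from B3LYP-D3(BJ)/def2-SVP to M06-2X/6-311+G(d,p)//B3LYP-D3(BJ)/def2-SVP, in electronic energy in the gas phase, raises the barrier, counted from the separated molecules, by 4.0 kcal/mol. For the second member of that pair, going from B3LYP-D3(BJ)/def2-SVP to M06-2X/def2-TZVP//B3LYP-D3(BJ)/def2-SVP, in electronic energy in the gas phase, raises the barrier, counted from the separated molecules, by 6.9 kcal/mol. Next, going from B3LYP-D3(BJ)/def2-SVP to PBE0-D3(BJ)/def2-TZVP//B3LYP-D3(BJ)/def2-SVP, in electronic energy in the gas phase, raises the barrier, counted from the separated molecules, by 4.6 kcal/mol. Finally, going from B3LYP-D3(BJ)/def2-SVP to ωB97X-D/def2-SVP//B3LYP-D3(BJ)/def2-SVP, in electronic energy in the gas phase, raises the barrier, counted from the separated molecules, by 2.1 kcal/mol.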